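Let us begin with what all four paths share, the two molecules on the board: the dipole `CC/[CH:4]=[N+:5](/C)[O-:6]` and the alkene `CO[CH:3]=[CH2:9]`. In the dipole, C4 carries the ethyl group and is double-bonded to N5; N5 carries the methyl group and a formal positive charge, and O6, bonded to N5, carries a formal negative charge. In the alkene, C3 carries the methoxy group and C9 is the methylene end. Whichever way the two molecules meet, C4 and O6 are the atoms of the dipole that take up a new bond, and C3 and C9 are the atoms of the alkene that take up the partners. In each drawn product the ring holds five atoms: C4, N5, O6, C3 and C9. In every path C4-N5 drops to a single bond, and C3-C9 drops to a single bond.

Now the fork. The two ends of the alkene can meet the two ends of the dipole in two ways. The first way is drawn here, `CC/[CH:4]=[N+:5](/C)[O-:6].CO[CH:3]=[CH2:9]>>CC[C@H:4]1[N:5](C)[O:6][CH2:9][C@H:3]1OC`: C4-C3 forms, O6-C9 forms, and the carbon with the methoxy group ends up bonded to C4. The second way is `CC/[CH:4]=[N+:5](/C)[O-:6].CO[CH:3]=[CH2:9]>>CC[C@H:4]1[N:5](C)[O:6][C@H:3](OC)[CH2:9]1`: C4-C9 forms, O6-C3 forms, and that same carbon ends up bonded to O6. Each way then comes under two names, endo and exo, with the same new bonds and a different product. Four names go on the board, each with its product: the exo substituted carbon at carbon path to `CC[C@@H]1[C@H](OC)CON1C`, the endo substituted carbon at oxygen path to `CC[C@@H]1C[C@@H](OC)ON1C`, the exo substituted carbon at oxygen path to `CC[C@@H]1C[C@H](OC)ON1C`, and the endo substituted carbon at carbon path to `CC[C@H]1[C@H](OC)CON1C`.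

One word on our gauge for the bonds: by bond order is meant the Wiberg bond order in the IAO basis, at B3LYP-D3(BJ)/def2-SVP. How far have the two forming bonds come at each transition state? How high is each barrier? Does anything we can read at the transition states go along with those barriers?

We take the exo substituted carbon at carbon path first. Its optimised structure has lengths of 2.15 Å for C4-C3 and 2.04 Å for O6-C9 at the transition state of the exo substituted carbon at carbon path. On average the two forming bonds stand at 44% of their change in bond order. The endo substituted carbon at oxygen path makes the other pair of bonds, and here we find lengths of 2.13 Å for C4-C9 and 2.24 Å for O6-C3 at the transition state of the endo substituted carbon at oxygen path. On average the two forming bonds stand at 36% of their change in bond order. The exo substituted carbon at oxygen path makes that same pair, with lengths of 2.13 Å for C4-C9 and 2.24 Å for O6-C3 at the transition state of the exo substituted carbon at oxygen path. On average the two forming bonds stand at 35% of their change in bond order. Back with C4-C3 and O6-C9, the endo substituted carbon at carbon path shows lengths of 2.15 Å for C4-C3 and 2.10 Å for O6-C9 at the transition state of the endo substituted carbon at carbon path. On average the two forming bonds stand at 41% of their change in bond order.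

Energies come in now. The setting, unless another is named: electronic energy, ωB97M-V/def2-TZVP//B3LYP-D3(BJ)/def2-SVP, the gas phase, with a barrier measured from the separated molecules. We set the four paths side by side: in rising order of the barrier in electronic energy above the separated molecules at ωB97M-V/def2-TZVP//B3LYP-D3(BJ)/def2-SVP in the gas phase: the exo substituted carbon at oxygen path, 12.6 kcal/mol; the endo substituted carbon at oxygen path, 14.0 kcal/mol; the endo substituted carbon at carbon path, 20.2 kcal/mol; the exo substituted carbon at carbon path, 23.4 kcal/mol. Now endo against exo, for the pair that makes C4-C9 and O6-C3: the barrier in electronic energy above the separated molecules at ωB97M-V/def2-TZVP//B3LYP-D3(BJ)/def2-SVP in the gas phase of the endo substituted carbon at oxygen path lies 1.4 kcal/mol above that of the exo substituted carbon at oxygen path. The exo substituted carbon at oxygen path is favoured over the endo substituted carbon at oxygen path, of the paths computed. Between the two exo paths, the barrier in electronic energy above the separated molecules at ωB97M-V/def2-TZVP//B3LYP-D3(BJ)/def2-SVP in the gas phase of the exo substituted carbon at carbon path lies 10.8 kcal/mol above that of the exo substituted carbon at oxygen path.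

We look next at the products. In rising order of the reaction energy in electronic energy between the separate, relaxed molecules of the two sides at ωB97M-V/def2-TZVP//B3LYP-D3(BJ)/def2-SVP in the gas phase: the endo substituted carbon at oxygen path, -36.9 kcal/mol; the exo substituted carbon at oxygen path, -35.5 kcal/mol; the endo substituted carbon at carbon path, -27.9 kcal/mol; the exo substituted carbon at carbon path, -26.1 kcal/mol. Does the reaction energy go along with the barrier here? Among the four paths, in five of the six pairs that differ in both, the lower barrier in electronic energy above the separated molecules at ωB97M-V/def2-TZVP//B3LYP-D3(BJ)/def2-SVP in the gas phase goes with the lower reaction energy between the separate, relaxed molecules of the two sides, in the other one with the higher. We turn back to the transition states.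

Where on its path does each one stand? The transition state of the exo substituted carbon at carbon path is central, and the transition state of the endo substituted carbon at carbon path is central. For the other pair of bonds, the transition state of the endo substituted carbon at oxygen path is early, and the transition state of the exo substituted carbon at oxygen path is early. And how even is the progress of the two forming bonds within each path? In rising order of the synchronicity at the transition state: the exo substituted carbon at oxygen path, 0.81, and the endo substituted carbon at oxygen path, 0.83, about the same; the endo substituted carbon at carbon path, 0.95, and the exo substituted carbon at carbon path, 0.97, about the same. Does the mean share of change in bond order made by the two forming bonds go along with the barrier? Among the four paths, in every pair that differs in both, the lower barrier in electronic energy above the separated molecules at ωB97M-V/def2-TZVP//B3LYP-D3(BJ)/def2-SVP in the gas phase goes with the smaller mean share of their change in bond order that the two forming bonds have made at the transition state; in three further pairs the barrier differs though that share does not.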